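`CC[C:8]1([N+:5](=[O:1])[O-:6])CCCC[CH2:4]1`

The question is which bonds this step makes and breaks, and between which named atoms. Ring carbon C8 of the reactant `CC[C:8]1([N+:5](=[O:1])[O-:6])CCCC[CH2:4]1` bears a nitro group and an ethyl group, and its ring neighbour C4 bears H4 and one further hydrogen. The right-hand side holds `CC[C:8]1=[CH:4]CCCC1` and `[N:5](=[O:1])[OH:6]`. The step drawn here, read from left to right, is a five-centre loss of nitrous acid from a nitroalkane.

The ring of the reactant has six carbon atoms. Beyond the ethyl group and the nitro group, C8 has C4 and one further ring carbon as neighbours. The nitro nitrogen N5 is bonded to O1 by a double bond and to O6 by a single bond, with a formal plus charge on N5 and a formal minus charge on O6. One bond forms and two break. H4-C4 breaks and H4 passes to O6, where H4-O6 is the new bond. C8-N5 is gone on the product side. C4-C8 rises to a double bond in the ring of the hydrocarbon product, an ethyl-substituted cyclohexene, where C8 bears the ethyl group and C4 bears one hydrogen. The other product is nitrous acid, in which O6 carries the former H4 and neither N5 nor O6 bears a formal charge.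

All energies are electronic energies in the gas phase; a reaction energy is the difference between the separate, relaxed molecules of the two sides; the two levels differ in how the energy is computed, not in the structures: the geometries are those of B3LYP-D3(BJ)/def2-SVP. This step's reaction energy is 23.3 kcal/mol at M06-2X/def2-TZVP and 22.7 kcal/mol at ωB97M-V/def2-TZVP: a shift of -0.6 kcal/mol. Within the class, over 94 counted steps, the same change of level shifts the reaction energy by -0.6 kcal/mol in the median, by -0.9 kcal/mol to -0.1 kcal/mol in eight of ten; this step, one of those counted, lies inside that span. For a further step of this class, take 0.6 kcal/mol off its reaction energy at M06-2X/def2-TZVP to estimate the one at ωB97M-V/def2-TZVP; 0.5 kcal/mol is the margin, as far as that span reaches from the median; the margin tells how well the one level can stand in for the other in this class, not how accurate either is; in this class the margin exceeds half of the median shift (0.5 kcal/mol against 0.6 kcal/mol): eight of ten counted steps shift the same way, by anything from -0.9 kcal/mol to -0.1 kcal/mol, so the rule gives the direction rather than the size. Worked on this step, 23.3 kcal/mol less 0.6 kcal/mol makes 22.7 kcal/mol: the value at ωB97M-V/def2-TZVP, to the tenth; if the 0.6 kcal/mol is left out, the gap comes to 0.6 kcal/mol.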